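Notes to myself on one ring opening, for rereading later. The forecaster could see only the structures, the bonds that change, the level, the medium and what was asked; it could see no number of the calculation.

The step as drawn: `O=[C:2]1[CH:4]=[C:8](c2ccco2)[C@H:9]1F>>O=[C:2]=[CH:4]/[C:8](c1ccco1)=[CH:9]/F`.

As drawn, from left to right, this step is an electrocyclic ring opening of a cyclobutenone to a vinylketene.

Reading the drawing: the reactant holds a four-membered ring with a carbonyl group in it. Going round, C2 carries the carbonyl oxygen, C4 carries one hydrogen and is double-bonded to C8, C8 carries the furan ring, and C9 carries fluorine and one hydrogen and is bonded back to C2. C2-C9 breaks. C2-C4 rises to a double bond, C8-C9 rises to a double bond, and C4-C8 drops to a single bond. One bond breaks and none forms. The product is therefore an open chain, with the furan ring still on C8 and the fluorine still on C9.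

What would someone make of this from the drawing alone? The forecaster pictured the event as a stretching of C2-C9 coupled to a twist of the end with fluorine and hydrogen. It reasoned that the fluorine lone pairs would repel the electrons of the breaking bond on an inward turn. It expected an outward turn of the fluorine, and it thought that this would trim the barrier. The furan ring on C8 should conjugate with the forming system and should stabilise the transition state a little. The forecaster judged the barrier to be that of a typical substituted cyclobutenone, minus those two effects. For C2-C9 it expected a clearly stretched bond at the transition state, and it guessed a length to match. The forecaster assumed a mildly uphill opening, and it concluded that the transition state would be central.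

Geometry comes first, at the one bond that breaks. The calculation has C2-C9 measuring 1.57 Å at the reactant end of the path and C2-C9 measuring 2.12 Å at the transition state. The forecast of 2.12 Å for C2-C9 was exactly right, which counts as a hit.

Now the energy of the climb. Barriers are counted from the reactant at its lowest located minimum; unless something else is named they are given in electronic energy, in the gas phase, at ωB97M-V/def2-TZVP//B3LYP-D3(BJ)/def2-SVP. In the calculation, on the geometries optimised at B3LYP-D3(BJ)/def2-SVP, the saddle point's and those of the minima on both sides, the barrier in electronic energy above the reactant at its lowest located minimum in the gas phase comes to 22.2 kcal/mol at B3LYP-D3(BJ)/def2-SVP, 26.1 kcal/mol at M06-2X/6-31G(d), 25.7 kcal/mol at M06-2X/def2-TZVP, 26.8 kcal/mol at ωB97X-D/def2-TZVP and 26.3 kcal/mol at ωB97M-V/def2-TZVP. The blind forecast of 27.0 kcal/mol for the barrier in electronic energy above the reactant at its lowest located minimum at ωB97M-V/def2-TZVP//B3LYP-D3(BJ)/def2-SVP in the gas phase was 0.7 kcal/mol too high, which counts as a hit.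

Over the whole step the computed figure is a reaction energy of 1.8 kcal/mol in electronic energy between the separate, relaxed molecules of the two sides at ωB97M-V/def2-TZVP//B3LYP-D3(BJ)/def2-SVP in the gas phase.

Continuum media are the next question. Going from the gas phase to a conductor-like polarizable continuum model of toluene at B3LYP-D3(BJ)/def2-SVP, in electronic energy, raises the barrier, counted from the reactant at its lowest located minimum, by 1.2 kcal/mol. The same question goes to the second medium. Going from the gas phase to a conductor-like polarizable continuum model of acetonitrile at B3LYP-D3(BJ)/def2-SVP, in electronic energy, raises the barrier, counted from the reactant at its lowest located minimum, by 2.2 kcal/mol.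

On to the saddle point itself, and the route to it. The path has a single stage. By bond order is meant the Wiberg bond order in the IAO basis, by charge the IAO charge, at B3LYP-D3(BJ)/def2-SVP. At the two ends of the breaking bond, the path carries a charge of 0.35 e on C2 at the reactant end of the path and a charge of 0.38 e on C2 at the transition state. The partner atom carries a charge of 0.13 e on C9 at the reactant end of the path and a charge of 0.05 e on C9 at the transition state.

How far have the bonds come? The breaking bond stands at a C2-C9 bond order of 0.40, and C2-C9 has covered 58% of the way to its product bond order. The three bonds that change order carry a C2-C4 bond order of 1.37, a C8-C9 bond order of 1.28 and a C4-C8 bond order of 1.30. The blind forecast that the transition state would be central holds: the transition state is central.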